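`CC[C:4](=O)[N:7](C)/[CH:9]=[N:2]/c1ccoc1`

Make C4-N2, break C4-N7: those are the two bond changes you read off `CC[C:4](=O)[N:7](C)/[CH:9]=[N:2]/c1ccoc1>>CC[C:4](=O)[N:2](c1ccoc1)/[CH:9]=[N:7]/C`.

As drawn, from left to right, this step is a 1,3-shift of an acyl group between the two nitrogens of an amidine.

What do you have on the left? Start at C4, the carbonyl carbon of a propanoyl group. It carries its oxygen by a double bond and an ethyl group by a single bond, and a further single bond joins it to N7. What else does N7 carry? A methyl group and C9. C9 is the amidine carbon: it bears one hydrogen, stands between the two nitrogens, and is joined to N7 by a single bond and to N2 by a double bond. And N2? Beyond C9 it carries a furan ring, a five-membered ring with one oxygen atom, attached through a ring carbon that has no direct bond to that oxygen.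

What is new on the right? C4-N2 is the new bond, N7-C9 rises to a double bond, and C9-N2 drops to a single bond. You now find the acyl group, the furan ring and C9 on N2, while N7 bears its methyl group and C9.

B3LYP-D3(BJ)/def2-SVP for energies, geometries and harmonic frequencies alike, an ideal gas at 298.15 K and 1 atm; in this class one molecule passes through the saddle point, and barriers count from the reactant at its lowest located minimum. To the electronic barrier are added the changes in zero-point energy and thermal enthalpy and the entropy term, which is minus the temperature times the change in entropy. This step's barrier goes from 40.8 kcal/mol in electronic energy to 38.9 kcal/mol in free energy: by -1.9 kcal/mol. Over 86 counted steps of the class: a median correction of -1.4 kcal/mol, -2.3 kcal/mol to -0.7 kcal/mol for four in five; this step's correction lies inside that range. Take 1.4 kcal/mol off a further step's electronic barrier to estimate its barrier in free energy; of the class's counted steps at least four in five lay within the margin, 0.9 kcal/mol. 40.8 kcal/mol less 1.4 kcal/mol leaves 39.4 kcal/mol; computed: 38.9 kcal/mol; the gap, 0.5 kcal/mol, lies inside the margin.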